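In the reaction as drawn, `CC(C)[C:9](=[O:6])[N-:5][N+:1]#[C:3]c1ccccc1>>CC(C)[c:9]1[o:6][c:3](-c2ccccc2)[n:1][n:5]1`, an isopropyl group sits on the carbonyl carbon C9 and a phenyl group sits on C3. The step drawn here, read from left to right, is a ring closure of an N-acyl nitrile imine to a 1,3,4-oxadiazole.

The reactant, `CC(C)[C:9](=[O:6])[N-:5][N+:1]#[C:3]c1ccccc1`, is an open chain of five atoms from O6 to C3: O6 is double-bonded to C9, C9 is singly bonded to N5, N5 is singly bonded to N1, and N1 is triple-bonded to C3. It carries two formal charges, minus on N5 and plus on N1, and is neutral overall. The product, `CC(C)[c:9]1[n:5][n:1][c:3](-c2ccccc2)[o:6]1`, is a five-membered ring of two carbons, two nitrogens and one oxygen, with no formal charge on any atom. The one new bond is C3-O6, which joins the two ends of the chain, and the step breaks no bond. C3 has two neighbours in the reactant, N1 and a phenyl carbon; in the product O6 is its third. Written with localised double bonds, the ring shows the remaining changes: N5-C9 rises to a double bond, C9-O6 drops to a single bond, and C3-N1 is a double bond where the reactant has a triple bond.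

By reaction energy is meant the difference between the reactant and the product, each at its lowest located minimum; all energies are electronic energies in the gas phase; both levels are run on one set of geometries, from B3LYP-D3(BJ)/def2-SVP. This step's reaction energy is -31.5 kcal/mol at B3LYP/def2-SVP and -32.5 kcal/mol at B3LYP-D3(BJ)/def2-SVP: a shift of -1.0 kcal/mol. In this class, with 134 steps counted, the shift has a median of -0.9 kcal/mol, eight of ten from -1.0 kcal/mol to -0.5 kcal/mol; this step is among those counted and lies at the lower end of that span. As to a further step of the class, the reaction energy at B3LYP-D3(BJ)/def2-SVP is estimated as the one at B3LYP/def2-SVP less 0.9 kcal/mol, usually to within 0.4 kcal/mol (how far the span above reaches from its median); the margin tells how well the one level can stand in for the other in this class, not how accurate either is. On this step: -31.5 kcal/mol less 0.9 kcal/mol gives -32.4 kcal/mol; at B3LYP-D3(BJ)/def2-SVP the calculation gives -32.5 kcal/mol; 0.1 kcal/mol apart, inside the margin.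

How often such an estimate holds was counted on some computed cases of the class; for further cases it may hold less often.

B3LYP-D3(BJ)/def2-SVP puts this step's reaction energy too high: on the same geometries ωB97M-V/def2-TZVP gives -41.8 kcal/mol.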